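The methoxy member is drawn as `COC(=O)[N-:3][N+:7](C)=[CH2:2].c1cc([C:1]#[CH:8])co1>>COC(=O)[N:3]1[N:7](C)[CH2:2][C:1](c2ccoc2)=[CH:8]1`, the ethyl member as `CCC(=O)[N-:3][N+:7](C)=[CH2:2].c1cc([C:1]#[CH:8])co1>>CCC(=O)[N:3]1[N:7](C)[CH2:2][C:1](c2ccoc2)=[CH:8]1`.

Read from left to right, both reactions drawn here are of one class: each is a 1,3-dipolar cycloaddition of an azomethine imine to an alkyne.

What stays the same in both reactions is the alkyne and the reacting core of the dipole. The alkyne is a furan ring carrying a terminal carbon-carbon triple bond: C1 is attached to the ring, and C8 bears the terminal hydrogen. The dipole in each member is a chain of three atoms, C2, N7 and N3. C2 is a methylene end, double-bonded to N7; N7 carries a methyl group and the formal positive charge; N3 carries the formal negative charge and an acyl group. Two bonds form, C2-C1 and N3-C8, and they join the ends of the dipole to the two alkyne carbons. C2-N7 drops to a single bond, and C1-C8 drops to a double bond. No pair of bonded atoms is parted.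

The one group that differs stands on the carbonyl carbon of the acyl group: a methoxy group in the methoxy member, an ethyl group in the ethyl member. The carbonyl carbon sits next to N3, a reacting atom. The changed group is bonded to that carbonyl carbon, one atom removed from N3.

Each product is a neutral dihydropyrazole, a five-membered ring with two adjacent nitrogen atoms. Its ring runs through N3, N7, C2, C1 and C8, with the furan ring on C1 and the double bond between C1 and C8; the acyl group remains on N3 and the methyl group on N7.

Gaps of 1.0 kcal/mol or less are left uncalled; both levels use one set of geometries, optimised at B3LYP-D3(BJ)/def2-SVP; every barrier below is an electronic energy in the gas phase; for either member a barrier is the height above the separated molecules.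

The methoxy member comes to a barrier of 2.8 kcal/mol at B3LYP-D3(BJ)/def2-SVP, the ethyl member to one of 9.6 kcal/mol; the gap is 6.8 kcal/mol, and the lower barrier is the methoxy member's.

At B3LYP-D3(BJ)/def2-TZVP, the methoxy member has a barrier of 7.2 kcal/mol and the ethyl member one of 12.9 kcal/mol; the gap is 5.7 kcal/mol, and the lower barrier is the methoxy member's.

Between B3LYP-D3(BJ)/def2-SVP and B3LYP-D3(BJ)/def2-TZVP the two barriers move by +4.4 kcal/mol (the methoxy member) and +3.3 kcal/mol (the ethyl member); the gap between the two, counted as the ethyl member's barrier less the methoxy member's, changes from +6.8 kcal/mol to +5.7 kcal/mol, by 1.1 kcal/mol.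

With 150 pairs of 171 reactions of this class counted, barriers move by 4.1 kcal/mol in the median, gaps by 0.2 kcal/mol, each taken without its sign; in eight of ten pairs the gap moves by 0.7 kcal/mol at most; of the 104 pairs whose gap is called at B3LYP-D3(BJ)/def2-SVP, the order at B3LYP-D3(BJ)/def2-TZVP is the same in 94, the reverse in 1 and too close to call in 9; the class's count takes in this pair too.

For a further pair of this class, the gap at B3LYP-D3(BJ)/def2-SVP stands for the gap at B3LYP-D3(BJ)/def2-TZVP, give or take 0.7 kcal/mol in eight cases of ten; a barrier by itself moves by 4.1 kcal/mol in the median, at least twice as far as a gap (0.2 kcal/mol); these numbers are on the change of level alone, not on how true either level is.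

With 1.1 kcal/mol, the move of this pair's gap lies beyond the allowance of 0.7 kcal/mol; the order of the two holds, with the methoxy member the lower at B3LYP-D3(BJ)/def2-SVP as at B3LYP-D3(BJ)/def2-TZVP.

How often such an estimate holds was counted on some computed cases of the class; for further cases it may hold less often.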